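The reacting atoms stand labelled in `c1coc([C:9]2=[CH:6][C@H:7]3O[C@@H:2]2[CH:8]=[CH:3]3)n1>>[CH:3]#[CH:8].c1coc(-[c:9]2[cH:2]o[cH:7][cH:6]2)n1`. The step drawn here, read from left to right, is a retro-Diels-Alder loss of an alkyne from a 7-oxanorbornadiene to a furan.

Which groups sit on or next to those atoms? C9 bears the one substituent of the bicycle, an oxazole ring, attached through the carbon that lies between the oxygen and the nitrogen of that ring. C6, C2, C7, C3 and C8 each carry one hydrogen. The atoms of the oxazole carry no labels, and none of its bonds stands among those that change.

How is the bicycle built? C2 and C7 are the bridgeheads, and a single oxygen atom links them. Two carbon bridges link them as well: C9-C6, a double bond that carries the oxazole, and C8-C3, a double bond with hydrogen alone on its carbons. C2 is bonded to C9 and C8, and C7 is bonded to C6 and C3. The oxygen, the two bridgeheads and C9 and C6 make up a five-membered ring. The two carbon bridges and the bridgeheads make up a six-membered ring.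

Which bonds break? C2-C8 breaks and C7-C3 breaks, in the same step. These are the two single bonds that tie the C8-C3 bridge to the bridgeheads. The carbon-oxygen bonds at C2 and C7 stay in place.

Which bonds change their order? C3-C8 rises to a triple bond. C9-C6 drops to a single bond. C2-C9 rises to a double bond, and C6-C7 rises to a double bond.

What is new in the products? The C3-C8 unit is now a separate molecule, acetylene, `C#C`, with one hydrogen on each carbon. The other product, `c1coc(-[c:9]2[cH:6][cH:7]o[cH:2]2)n1`, is a furan whose ring oxygen is flanked by C2 and C7, with the oxazole on C9.

In this class one molecule passes through the saddle point; level, geometries and harmonic frequencies: B3LYP-D3(BJ)/def2-SVP; an ideal gas, 298.15 K, 1 atm; barriers count from the reactant at its lowest located minimum. Added here are the changes in zero-point energy and thermal enthalpy and the entropy term, which is minus the temperature times the change in entropy. In electronic energy 37.2 kcal/mol, in free energy 33.3 kcal/mol: this reaction's correction comes to -3.9 kcal/mol. By itself the entropy term is -1.3 kcal/mol: on one molecule's way to the saddle point, translation and nearly all rotation stay as they were. In the 196 reactions counted for this class the median correction is -3.8 kcal/mol, four in five from -4.4 kcal/mol to -3.0 kcal/mol; here it lies inside that range. What to try on a further reaction of the class: take off 3.8 kcal/mol, allow a margin of 0.8 kcal/mol; at least four cases in five stayed inside that. What the median correction gives here, 33.4 kcal/mol, misses the computed 33.3 kcal/mol by 0.1 kcal/mol: inside the margin.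

How often such an estimate holds was counted on some computed cases of the class; for further cases it may hold less often.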